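The first thought on seeing `C1CC[S:7]C1.CC[C@H:4](C)[Cl:9]>>CC[C@@H:4](C)[S+:7]1CCCC1.[Cl-:9]` would be of S7 reaching C4 from the side opposite Cl9, with one bond forming as the other breaks in a single inverting move.

The step drawn here, read from left to right, is a bimolecular alkylation of a sulfide by an alkyl halide to a sulfonium salt. Partner A is `C1CC[S:7]C1`, which bears S7, and partner B is `CC[C@H:4](C)[Cl:9]`, which bears C4 and Cl9. In partner A, S7 stands in a five-membered ring with four carbon atoms. In partner B, C4 carries a methyl group, an ethyl group, a hydrogen and Cl9. It is a secondary carbon. Two neutral molecules go in, and a sulfonium cation and a chloride anion come out.

The forecaster reasoned that separating charge would carry a cost at the saddle point. It reasoned that the polar medium would ease that cost and leave a large part of it to be paid. The alkyl groups on C4 should stabilise a partial positive charge there and should loosen C4-Cl9. The forecaster judged that sulfur would be a soft and polarizable attacker with weak basicity. It pictured the ring holding the lone pairs of sulfur exposed. The forecaster expected C4-Cl9 to be stretched beyond its normal value at the saddle point. It expected S7-C4 to stay above the length of the final sulfonium bond. With both bonds partly changed and the electrophile secondary, the forecaster concluded that the transition state would be central. The forecaster reasoned from a neutral nucleophile and a secondary chloride to a figure for the barrier above the complex.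

Now to the calculation, taking the geometry of the saddle point before its energy. The optimised structure is a saddle point with a single imaginary frequency of 295i cm-1. Along the path the bonds change in one stage.

The carbon-chlorine bond comes first, and the calculation takes it from C4-Cl9 at 1.87 Å at the reactant end of the path to C4-Cl9 at 2.56 Å at the transition state. The forecast of 2.42 Å for C4-Cl9 came out 0.14 Å too short, which counts as a hit.

The sulfur-carbon bond is best approached from the other end of the path. The product carries S7-C4 at 1.88 Å at the product end of the path, and the saddle point carries S7-C4 at 2.71 Å at the transition state. The forecast of 2.50 Å for S7-C4 came out 0.21 Å too short.

Lengths alone leave open what the electrons have done, and the next two quantities speak to that. Charges are IAO charges and bond orders are Wiberg bond orders in the IAO basis, at B3LYP-D3(BJ)/ma-def2-SVP (with p functions on hydrogen). How far has each bond come at the saddle point? The two bonds stand at a bond order of 0.28 for S7-C4 at the transition state and a bond order of 0.32 for C4-Cl9. S7-C4 has made 29% of its change in bond order, and C4-Cl9 has made 66% of its change in bond order. The two forming and breaking bonds have made 47% of their change in bond order on average. The blind forecast that the transition state would be central holds: the saddle point is central. At the transition state, C4-Cl9 is further along than S7-C4.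

Charge is the other quantity to follow between the two ends of this comparison. The chlorine goes from a charge of -0.22 e on Cl9 at the reactant end of the path to a charge of -0.74 e on Cl9 at the transition state. The sulfur goes from a charge of -0.03 e on S7 at the reactant end of the path to a charge of 0.13 e on S7 at the transition state. Partner A has given up 0.22 e of charge at the transition state, and partner B has taken up 0.22 e of charge at the transition state.

The energies of the step come next. Barriers are counted from the complex of the two partners; unless something else is named they are given in electronic energy, in a conductor-like polarizable continuum model of acetonitrile, at ωB97M-V/def2-TZVP//B3LYP-D3(BJ)/ma-def2-SVP (with p functions on hydrogen); the geometries were optimised in that medium too. Frontier orbitals offer a first comparison. The gap from the HOMO of partner A to the LUMO of partner B at B3LYP-D3(BJ)/ma-def2-SVP (with p functions on hydrogen), 6.3 eV, is smaller than the gap from the HOMO of partner B to the LUMO of partner A at B3LYP-D3(BJ)/ma-def2-SVP (with p functions on hydrogen), 8.5 eV.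

The cost of the saddle point can be split between the two partners and the contact between them. The 0.1 kcal/mol of electronic energy to distort partner A, the 22.8 kcal/mol of electronic energy to distort partner B and the electronic interaction energy of -11.1 kcal/mol between them add up to the barrier of 11.8 kcal/mol in electronic energy above the separated molecules at B3LYP-D3(BJ)/ma-def2-SVP (with p functions on hydrogen) in a conductor-like polarizable continuum model of acetonitrile.

The step as a whole carries a reaction energy of -2.1 kcal/mol in electronic energy between the minima at the two ends of the path at ωB97M-V/def2-TZVP//B3LYP-D3(BJ)/ma-def2-SVP (with p functions on hydrogen) in a conductor-like polarizable continuum model of acetonitrile. The height that the step has to clear is a 25.5 kcal/mol barrier in electronic energy above the complex of the two partners at ωB97M-V/def2-TZVP//B3LYP-D3(BJ)/ma-def2-SVP (with p functions on hydrogen) in a conductor-like polarizable continuum model of acetonitrile. The blind forecast of 26.0 kcal/mol for the barrier in electronic energy above the complex of the two partners at ωB97M-V/def2-TZVP//B3LYP-D3(BJ)/ma-def2-SVP (with p functions on hydrogen) in a conductor-like polarizable continuum model of acetonitrile came out 0.5 kcal/mol too high, which counts as a hit.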